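Question: for the reaction `C[C:8](/[CH:3]=[N:4]/c1ccc(Cl)cc1)=[N+:1]=[N-:2]>>C[c:8]1[cH:3][n:4](-c2ccc(Cl)cc2)[n:2][n:1]1`, what barrier and what reaction energy does each level of theory give on one set of optimised structures, and how far does each barrier stand from the value at the level where those structures were found?

Answer: the one bond that has to be made is N4-N2, between the imine nitrogen that carries the chlorine-bearing benzene ring and the terminal nitrogen of the diazo group. No bond has to be broken outright. C3-C8, N4-C3 and N1-N2 still join the same atoms in the drawn product, which is a ring of five atoms: C8, C3, N4, N2 and N1. The methyl group stays on C8, the hydrogen stays on C3 and the benzene ring stays on N4. In the open form N1 carries a formal positive charge and N2 a formal negative one, and the drawn ring carries no formal charge at all.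

As drawn, from left to right, this step is a ring closure of an alpha-diazoimine to a 1,2,3-triazole.

How high is the saddle point of this closure above the open form? How much energy lies between the two ends of the path? And how much do these numbers depend on the level? The saddle point and the minima on both sides were optimised at B3LYP-D3(BJ)/def2-SVP in the gas phase, and each further level is a single point on those structures. Unless something else is named, an energy here is an electronic energy at B3LYP-D3(BJ)/def2-SVP in the gas phase, and a barrier is counted from the minimum at the reactant end of the path.

For the closure of the open form, the optimised structures give a barrier in electronic energy above the minimum at the reactant end of the path at B3LYP-D3(BJ)/def2-SVP in the gas phase that comes to 6.7 kcal/mol. The first single point on these structures yields a barrier in electronic energy above the minimum at the reactant end of the path at B3LYP/6-31G(d)//B3LYP-D3(BJ)/def2-SVP in the gas phase that comes to 7.2 kcal/mol. Next comes a barrier in electronic energy above the minimum at the reactant end of the path at B3LYP-D3(BJ)/def2-TZVP//B3LYP-D3(BJ)/def2-SVP in the gas phase that comes to 8.1 kcal/mol. The remaining pair of single points opens with a barrier in electronic energy above the minimum at the reactant end of the path at M06-2X/6-31G(d)//B3LYP-D3(BJ)/def2-SVP in the gas phase that comes to 9.8 kcal/mol. It closes with a barrier in electronic energy above the minimum at the reactant end of the path at M06-2X/6-311+G(d,p)//B3LYP-D3(BJ)/def2-SVP in the gas phase that comes to 10.7 kcal/mol.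

Now the two ends of the path, the open form and the ring. Each of the five levels has its own number here, and the levels keep their order. The optimised minima themselves give a reaction energy in electronic energy between the minima at the two ends of the path at B3LYP-D3(BJ)/def2-SVP in the gas phase that comes to -20.5 kcal/mol. The first single point returns a reaction energy in electronic energy between the minima at the two ends of the path at B3LYP/6-31G(d)//B3LYP-D3(BJ)/def2-SVP in the gas phase that comes to -20.0 kcal/mol. Next stands a reaction energy in electronic energy between the minima at the two ends of the path at B3LYP-D3(BJ)/def2-TZVP//B3LYP-D3(BJ)/def2-SVP in the gas phase that comes to -18.2 kcal/mol. The remaining pair opens with a reaction energy in electronic energy between the minima at the two ends of the path at M06-2X/6-31G(d)//B3LYP-D3(BJ)/def2-SVP in the gas phase that comes to -25.3 kcal/mol. It closes with a reaction energy in electronic energy between the minima at the two ends of the path at M06-2X/6-311+G(d,p)//B3LYP-D3(BJ)/def2-SVP in the gas phase that comes to -23.1 kcal/mol.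

How far, then, does each barrier stand from the value at the level of the geometry? Start with the first single point: in electronic energy in the gas phase, the change from B3LYP-D3(BJ)/def2-SVP to B3LYP/6-31G(d)//B3LYP-D3(BJ)/def2-SVP moves the barrier, counted from the minimum at the reactant end of the path, by 0.4 kcal/mol, which counts as about the same. For the next one, in electronic energy in the gas phase, the change from B3LYP-D3(BJ)/def2-SVP to B3LYP-D3(BJ)/def2-TZVP//B3LYP-D3(BJ)/def2-SVP raises the barrier, counted from the minimum at the reactant end of the path, by 1.3 kcal/mol. In the remaining pair, in electronic energy in the gas phase, the change from B3LYP-D3(BJ)/def2-SVP to M06-2X/6-31G(d)//B3LYP-D3(BJ)/def2-SVP raises the barrier, counted from the minimum at the reactant end of the path, by 3.1 kcal/mol. For the final single point, in electronic energy in the gas phase, the change from B3LYP-D3(BJ)/def2-SVP to M06-2X/6-311+G(d,p)//B3LYP-D3(BJ)/def2-SVP raises the barrier, counted from the minimum at the reactant end of the path, by 4.0 kcal/mol.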